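`C[CH:3]=[O:7].C=[N:5][CH:9]=C`

Look at the drawings first. One partner is the same in both reactions: `C=[CH:9][N:5]=C`, whose nitrogen N5 carries a methylene end on one side and the vinyl carbon C9 on the other. The other partner has a carbonyl group, C3 double-bonded to O7, with a methyl group on C3. In the hydrogen member this partner is `C[CH:3]=[O:7]`, and C3 bears a hydrogen. In the amino member it is `C[C:3](N)=[O:7]`, and C3 bears an amino group. The one change sits directly on an atom that gains a bond. C3-N5 forms, O7-C9 forms, C9-N5 breaks, and C3-O7 drops to a single bond. The vinyl group moves from nitrogen to oxygen, and the reacting atoms form a ring of four atoms at the transition state.

The forecaster expected the hydrogen member to have the lower barrier. It reasoned that C3 there would be a strong electrophile. It argued that the amino lone pair would already be shared with the carbonyl group. That sharing should weaken C3 as an electrophile and, the forecaster mistakenly held, should strengthen the carbon-oxygen bond that has to loosen, when in fact it lowers that bond's double-bond character. The forecaster also thought that C3 turning tetrahedral would cost the amino member that sharing. The forecaster judged how wide the gap between the two barriers should be.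

Energies are given in electronic energy at ωB97M-V/def2-TZVP//B3LYP-D3(BJ)/def2-SVP in the gas phase, unless something else is named, and a barrier is counted from the complex of the two partners. On the direction of the effect, the blind forecast that the hydrogen member would have the lower barrier holds: the barrier in electronic energy above the complex of the two partners at ωB97M-V/def2-TZVP//B3LYP-D3(BJ)/def2-SVP in the gas phase for the hydrogen member, 52.0 kcal/mol, is lower than that for the amino member, 67.9 kcal/mol. The blind forecast of 6.0 kcal/mol for the gap by which the hydrogen member would lie below the other, both barriers taken in electronic energy above the complex of the two partners at ωB97M-V/def2-TZVP//B3LYP-D3(BJ)/def2-SVP in the gas phase, came out 9.9 kcal/mol too small. With the amino group on C3 in place of the hydrogen, the barrier in electronic energy above the complex of the two partners at ωB97M-V/def2-TZVP//B3LYP-D3(BJ)/def2-SVP in the gas phase of the amino member lies 15.9 kcal/mol above that of the hydrogen member.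

Now to the two transition states. The bond orders are of Wiberg's kind, in the IAO basis, at B3LYP-D3(BJ)/def2-SVP. The group sits on C3, and the bond forming at that atom is C3-N5. C3-N5 at the transition state of the hydrogen member, 1.48 Å, is shorter than that bond at the transition state of the amino member, 1.54 Å. The other forming bond is O7-C9. Here the optimised structures have O7-C9 measuring 1.71 Å at the transition state of the hydrogen member, beside O7-C9 measuring 1.68 Å at the transition state of the amino member. The bond that breaks is C9-N5, and the three bonds can then be viewed as a set. The two members are about the same in the C9-N5 distance, the mean share of their change in bond order that the three forming and breaking bonds have made and the synchronicity, all at the transition state.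

Within each member the bonds can be set against one another. At the transition state of the hydrogen member, C3-N5 is further along than O7-C9, and at the transition state of the hydrogen member, C9-N5 is less advanced than C3-N5. Turning to the amino group on C3, at the transition state of the amino member, O7-C9 is less advanced than C3-N5, and at the transition state of the amino member, C3-N5 is further along than C9-N5. O7-C9 is further along than C9-N5 at the transition state of the amino member.

The step ends at `C=[CH:9][O:7][CH:3](C)[N:5]=C` for the hydrogen member and at `C=[CH:9][O:7][C:3](C)(N)[N:5]=C` for the amino member, each with C3 bonded to both N5 and O7 and the vinyl group on O7. The reaction energy in electronic energy between the minima at the two ends of the path at ωB97M-V/def2-TZVP//B3LYP-D3(BJ)/def2-SVP in the gas phase for the hydrogen member, -5.3 kcal/mol, is lower than that for the amino member, 14.9 kcal/mol.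

The geometries carry barriers of their own. The hydrogen member has a barrier of 53.5 kcal/mol in electronic energy above the complex of the two partners at B3LYP-D3(BJ)/def2-SVP in the gas phase for the hydrogen member. The amino member has a barrier of 70.4 kcal/mol in electronic energy above the complex of the two partners at B3LYP-D3(BJ)/def2-SVP in the gas phase for the amino member.

Does the C3-N5 distance at the transition state go along with the barrier here?

In this pair the lower barrier in electronic energy above the complex of the two partners at ωB97M-V/def2-TZVP//B3LYP-D3(BJ)/def2-SVP in the gas phase goes with the shorter C3-N5 distance at the transition state.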